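The question is what happens, bond by bond, when the carbene `F[C]F` reacts with `C=C(F)C=O`, and where on the path the transition state lies.

The answer starts at the reactant end of the path, with the two partners. The reaction as drawn is `F[C:2]F.O=C[C:3](F)=[CH2:7]>>O=C[C@@:3]1(F)[C:2](F)(F)[CH2:7]1`. As drawn, from left to right, this step is an addition of a singlet carbene to an alkene (cyclopropanation).

The carbene `F[C:2]F` has C2 bearing two fluorine atoms and no other neighbour. The alkene `O=C[C:3](F)=[CH2:7]` has C7 as a methylene end joined by a double bond to C3, and C3 also bears one fluorine atom and the aldehyde group. Comparing the two sides of the drawing, C2 ends up bonded to both C7 and C3. Two bonds form, C2-C7 and C2-C3. C7-C3 drops to a single bond. The drawn product carries a three-membered ring, with two fluorine atoms on one ring carbon and the fluorine atom and the aldehyde group on another. The third ring member is a methylene group. The aldehyde group stays as drawn on both sides, and the fluorine atom stays on C3. In the calculation the transition state has the s-cis shape: the oxygen of the non-reacting carbonyl group on C3 stands on the same side of its bond to C3 as the double bond C7-C3.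

From here on, the level is B3LYP-D3(BJ)/def2-SVP in the gas phase and the energies are given in electronic energy, unless something else is named; a barrier is counted from the complex of the two partners. Bond orders are Wiberg bond orders in the IAO basis.

Where does the transition state lie? The transition state comes at 32% of the stretch of the path in which the bonds change. The atoms to look at now are C2, C7 and C3, the three that the new bonds join. 32% into the stretch of the path in which the bonds change, the electronic energy at B3LYP-D3(BJ)/def2-SVP in the gas phase stands at 6.6 kcal/mol above the complex of the two partners; C2-C7 is 2.07 Å long (bond order 0.38), C2-C3 is 2.67 Å long (0.22).

How high is the barrier of the step? The calculation gives a barrier of 6.6 kcal/mol in electronic energy above the complex of the two partners at B3LYP-D3(BJ)/def2-SVP in the gas phase. Beside it stands a barrier of 11.5 kcal/mol in electronic energy above the complex of the two partners at ωB97M-V/def2-TZVP//B3LYP-D3(BJ)/def2-SVP in the gas phase.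

How far have the bond changes come at the transition state? Judged by how far the bond changes have come at the transition state, 31% on average (under 40% early, over 60% late), the transition state is early; the per cent of the stretch says where it lies on the way, which is another measure.

Do C2-C7 and C2-C3 change together or one after the other? Along the path C2-C3 lags behind C2-C7. Along the same stretch, C2-C7 reaches half of its change at 38% of the stretch of the path in which the bonds change, and C2-C3 reaches half of its change at 62% of that stretch. The path runs in one stage.

The bond to look at now is C2-C3, with C2-C7 beside it. 100% into the stretch of the path in which the bonds change, the electronic energy at B3LYP-D3(BJ)/def2-SVP in the gas phase stands at 33.6 kcal/mol below the complex of the two partners; C2-C7 is 1.47 Å long (bond order 1.00), C2-C3 is 1.69 Å long (0.77).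

The point at 100% of that stretch is not the path's end: its energy stands 8.9 kcal/mol above the minimum at the product end of the path. The step has a reaction energy of -42.5 kcal/mol in electronic energy between the minima at the two ends of the path at B3LYP-D3(BJ)/def2-SVP in the gas phase.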